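`CO[C:3](=[O:5])[C@H:6](C)[Si:1](C)(C)C`

Si1-O5 has to be made and Si1-C6 has to be broken in the reaction `CO[C:3](=[O:5])[C@H:6](C)[Si:1](C)(C)C>>CO/[C:3]([O:5][Si:1](C)(C)C)=[CH:6]\C`. As drawn, from left to right, this step is a 1,3-shift of a silyl group from carbon to oxygen. The reactant `CO[C:3](=[O:5])[C@H:6](C)[Si:1](C)(C)C` is a methyl ester of propanoic acid that carries a trimethylsilyl group on the carbon next to the carbonyl carbon. That carbon, C6, bears four different groups, namely Si1, C3, a methyl group and a hydrogen atom, and the drawing gives it a defined configuration. C3 is the carbonyl carbon: it holds O5 by a double bond and also bears the methoxy oxygen. Si1 carries three methyl groups besides its bond to C6. The product `C/[CH:6]=[C:3](\OC)[O:5][Si:1](C)(C)C` is a silyl ketene acetal. C6-C3 rises to a double bond, and C3-O5 drops to a single bond. C3 now bears two oxygen atoms, O5 and the methoxy oxygen, each by a single bond. C6 bears a hydrogen atom and a methyl group and is no longer a stereocentre. The new double bond has a defined geometry as drawn: the methyl group on C6 stands on the same side as the methoxy group on C3, and the hydrogen atom on C6 on the same side as O5. The energies are electronic, in the gas phase; by reaction energy is meant the difference between the reactant and the product, each at its lowest located minimum; only the level of the energy changes: the geometries are those of B3LYP-D3(BJ)/def2-SVP. From B3LYP/def2-SVP to B3LYP-D3(BJ)/def2-SVP this step's reaction energy goes from 4.8 kcal/mol to 6.8 kcal/mol: a shift of +2.0 kcal/mol. Within the class, over 203 counted steps, the same change of level shifts the reaction energy by +1.4 kcal/mol in the median, by +0.2 kcal/mol to +2.8 kcal/mol in eight of ten; this step is among those counted and lies inside that span. For a further step of this class, the class's rule gives its reaction energy at B3LYP-D3(BJ)/def2-SVP as the one at B3LYP/def2-SVP plus 1.4 kcal/mol, allowing 1.4 kcal/mol, that span's farthest reach from its median; such a margin covers the move from one level to the other and says nothing of the error left at the second. This step by the rule: 4.8 kcal/mol plus 1.4 kcal/mol comes to 6.2 kcal/mol, where B3LYP-D3(BJ)/def2-SVP gives 6.8 kcal/mol; the difference, 0.6 kcal/mol, is inside the margin.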